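In the drawn reaction `c1ccc([N+:9](=[CH2:1])[O-:4])cc1.O=C[CH:8]=[CH2:5]>>O=C[C@@H:8]1[O:4][N:9](c2ccccc2)[CH2:1][CH2:5]1`, a ring of five atoms closes from a nitrone and the alkene `[CH2:5]=[CH:8]C=O`. The formyl group sits on C8, and C5 is the methylene end of that alkene. The nitrone unit has C1 as its methylene carbon and O4 as its oxygen, both bonded to N9. The phenyl member starts from `[CH2:1]=[N+:9]([O-:4])c1ccccc1`; the cyclopropyl member starts from `[CH2:1]=[N+:9]([O-:4])C1CC1` and meets the same alkene. The one change is the group on N9. N9 gains no drawn bond, and it stands next to C1 and O4, the two nitrone atoms that gain one: C1-C5 and O4-C8 form in the same step.

What should this change do to the barrier? The forecaster reasoned that a phenyl group would conjugate with the nitrone pi system and steady the separated reactant. It reasoned that this conjugation would be largely given up as N9 turns pyramidal on ring closure. The forecaster also expected phenyl to make the nitrone a weaker nucleophile. A cyclopropyl group should act as a mild donor with no comparable conjugation to lose. The forecaster concluded that the cyclopropyl member would have the lower barrier and guessed a size for the gap.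

Energies are given in electronic energy at ωB97M-V/def2-TZVP//B3LYP-D3(BJ)/def2-SVP in the gas phase and a barrier is counted from the separated molecules, unless something else is named. The blind forecast that the cyclopropyl member would have the lower barrier does not hold: the barrier in electronic energy above the separated molecules at ωB97M-V/def2-TZVP//B3LYP-D3(BJ)/def2-SVP in the gas phase for the cyclopropyl member, 8.3 kcal/mol, is higher than that for the phenyl member, 4.8 kcal/mol. On the size of the gap, the blind forecast of 2.5 kcal/mol for the gap by which the cyclopropyl member would lie below the other, both barriers taken in electronic energy above the separated molecules at ωB97M-V/def2-TZVP//B3LYP-D3(BJ)/def2-SVP in the gas phase, came out 6.0 kcal/mol too large. Set side by side, the barrier in electronic energy above the separated molecules at ωB97M-V/def2-TZVP//B3LYP-D3(BJ)/def2-SVP in the gas phase of the cyclopropyl member lies 3.5 kcal/mol above that of the phenyl member.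

Each member now has its own transition state to look at. The bond orders are of Wiberg's kind, in the IAO basis and the charges are IAO charges, at B3LYP-D3(BJ)/def2-SVP. C1 is bonded directly to N9. The new carbon-carbon bond at C1 is C1-C5, and its length is the next question. C1-C5 at the transition state of the cyclopropyl member, 2.00 Å, is shorter than that bond at the transition state of the phenyl member, 2.09 Å.

The other new bond starts at O4, the second atom bonded to N9. The optimised structures have O4-C8 at 2.38 Å at the transition state of the phenyl member and O4-C8 at 2.41 Å at the transition state of the cyclopropyl member.

How far has each bond come within its own member? C1-C5 is further along than O4-C8 at the transition state of the phenyl member. Likewise, at the transition state of the cyclopropyl member, C1-C5 is further along than O4-C8. As for the point on the path, the transition state is early in both members.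

What of the charges on the reacting atoms? The two members are about the same in the charge on C1, the charge on O4, the charge on C5 and the charge on C8, all at the transition state.

Where does the step end? Both members close a ring of five atoms, carrying the formyl group on C8 and their own group on N9: `O=C[C@H]1CCN(c2ccccc2)O1` for phenyl and `O=C[C@H]1CCN(C2CC2)O1` for cyclopropyl. The reaction energy in electronic energy between the separate, relaxed molecules of the two sides at ωB97M-V/def2-TZVP//B3LYP-D3(BJ)/def2-SVP in the gas phase for the phenyl member, -37.3 kcal/mol, is lower than that for the cyclopropyl member, -33.3 kcal/mol.

Returning to the barriers, the barrier in electronic energy above the separated molecules at B3LYP-D3(BJ)/def2-SVP in the gas phase for the cyclopropyl member, 1.5 kcal/mol, is higher than that for the phenyl member, -2.2 kcal/mol. Which C1-C5 distance at the transition state goes with which barrier in this pair? In this pair the lower barrier in electronic energy above the separated molecules at ωB97M-V/def2-TZVP//B3LYP-D3(BJ)/def2-SVP in the gas phase goes with the longer C1-C5 distance at the transition state.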